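Bonds to account for in `CCC(=O)[N:3]=[S@@:1](C)[CH2:2][C:7](C)=[CH2:6]>>CCC(=O)[N:3]([CH2:6][C:7](C)=[CH2:2])[S:1]C`: C6-N3 has to be made and C2-S1 has to be broken. As drawn, from left to right, this step is a [2,3] rearrangement of an allyl sulfilimine to an N-allyl sulfenamide. Start with the reactant. Sulfur S1 is drawn as a stereocentre with three partners: a methyl group, the methylene carbon C2, and nitrogen N3, joined to S1 by a drawn double bond. N3 carries a propanoyl group through its carbonyl carbon and has no hydrogen. C2 is joined to C7, which bears a methyl group and a double bond to the terminal methylene carbon C6. Across the step, C7-C2 rises to a double bond and C6-C7 drops to a single bond. In the product, N3 has three partners: S1, C6 and the carbonyl carbon. The nitrogen-sulfur bond is drawn single there. S1 is bonded to two atoms, N3 and its methyl carbon, and is no longer a stereocentre. C6 is now a methylene carbon on nitrogen, and C2 is the terminal methylene carbon of the new alkene.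
Every barrier here is an electronic energy at B3LYP-D3(BJ)/def2-SVP; no structure was relaxed in a solvent model: each such model acts on the gas-phase geometries as they are; a barrier is counted from the reactant at its lowest located minimum. This step has a barrier of 14.6 kcal/mol in a conductor-like polarizable continuum model of acetonitrile and one of 14.2 kcal/mol in the SMD (solvation model based on density) continuum model of acetonitrile; the shift with the change of model is -0.4 kcal/mol. Looking at all 70 counted steps of this class, the same change of model shifts the barrier by -0.7 kcal/mol in the median, and by -0.8 kcal/mol to -0.4 kcal/mol in eight of ten; this step, itself counted, lies at the upper edge of that span. For a further step that belongs to this class, its barrier in the conductor-like model of acetonitrile less 0.7 kcal/mol stands for the one in the SMD model of acetonitrile; the margin that goes with the estimate is 0.3 kcal/mol (so far does the span reach from its median); such a margin leaves each model's own error aside. Taking this step as the case, 14.6 kcal/mol less 0.7 kcal/mol is 13.9 kcal/mol, while the SMD model of acetonitrile gives 14.2 kcal/mol, a distance of 0.3 kcal/mol, inside the margin; the barrier in the conductor-like model of acetonitrile, left as it is, lies 0.4 kcal/mol from the value computed in the SMD model of acetonitrile. On the same geometries the more reliable ωB97M-V/def2-TZVP puts this step's gas-phase barrier 10.6 kcal/mol higher than B3LYP-D3(BJ)/def2-SVP does.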